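`C=C[C:3](=[CH2:6])[C:2](C)(N)[NH2:4]`

Two amino groups and a methyl group sit on C2, and the neighbouring C3 bears a vinyl group and the methylene end C6, joined to it by a double bond: `C=C[C:3](=[CH2:6])[C:2](C)(N)[NH2:4]>>C=C[C:3]1([NH2:4])[CH2:6][C:2]1(C)N`. The bonds that change in this step: a carbon-carbon bond forms, a carbon-nitrogen bond forms, a carbon-nitrogen bond breaks and a carbon-carbon double bond becomes a single bond; the members of its class, steps that start from one molecule, drawn from two public data sets and recomputed here, share this pattern. Membership goes by the changing bonds and by which of them share an atom, not by what else the molecule bears; the largest member has 10 non-hydrogen atoms. The reactant is an open chain, a diene with C3 as one of its inner carbons. C2 has no hydrogen: its four neighbours are C3, the methyl carbon and two nitrogens, and N4 is the nitrogen that takes part. C3 has three neighbours, C2, C6 and the vinyl carbon, and bears no hydrogen either. C6 is a terminal carbon with two hydrogens, and N4 is an amino nitrogen with two hydrogens. C2-N4 breaks and C3-N4 forms, so the amino group moves from C2 to the neighbouring carbon. C2-C6 forms, and C3-C6 drops to a single bond. What is new in the product is a three-membered carbon ring of C2, C3 and C6, in which C3 bears N4 and the vinyl group, C2 bears the methyl group and the other amino group, and C6 bears two hydrogens. Geometries from B3LYP-D3(BJ)/def2-SVP; on them electronic energies in the gas phase, barriers from the minimum at the reactant end of the path. From B3LYP-D3(BJ)/def2-SVP to ωB97M-V/def2-TZVP this step's barrier goes from 70.0 kcal/mol to 71.7 kcal/mol: by +1.7 kcal/mol. Among the 182 steps of its class computed alike the median move is -1.7 kcal/mol; between -3.8 kcal/mol and +2.4 kcal/mol lie eight of ten: this step lies inside that span. Here the allowance outweighs the class's median move, -1.7 kcal/mol; what carries over to a next step computed alike is the barrier at B3LYP-D3(BJ)/def2-SVP plus the class's median, with an allowance of 4.1 kcal/mol, as an estimate of the barrier at ωB97M-V/def2-TZVP: in the class itself that held for eight of ten or more of the steps. Left as it stands, this step's 70.0 kcal/mol at B3LYP-D3(BJ)/def2-SVP lies 1.7 kcal/mol from its barrier at ωB97M-V/def2-TZVP; adding the median gives 68.3 kcal/mol and leaves 3.4 kcal/mol: within the allowance; here the barrier at B3LYP-D3(BJ)/def2-SVP taken as it is lies nearer than the sum. This step belongs to the 182 steps counted.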